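`CCOC(=O)[C:7]1=[C:1](C#N)[C@H:6]2O[C@@H:2]1[CH:9]=[CH:8]2>>CCOC(=O)[C:7]#[C:1]C#N.o1[cH:6][cH:8][cH:9][cH:2]1`

`COc1ccccc1[C:7]1=[C:1](C#N)[C@H:6]2O[C@@H:2]1[CH:9]=[CH:8]2>>COc1ccccc1[C:7]#[C:1]C#N.o1[cH:6][cH:8][cH:9][cH:2]1`

The pair shown is made of two reactions of a single class: from left to right as drawn, a retro-Diels-Alder loss of an alkyne from a 7-oxanorbornadiene to a furan each time.

One group is swapped between the two structures: the ethoxycarbonyl member carries an ester group on C7, and the 2-methoxyphenyl member carries a phenyl ring with a methoxy group on it. On the left-hand side of each reaction stands one bridged molecule. C6 and C2 are its bridgehead carbons, linked by the bridging oxygen, by C1 and C7 on one side, and by C8 and C9 on the other. C7-C1 and C8-C9 are its two carbon-carbon double bonds, and C1 bears a cyano group. On the right-hand side stand two separate molecules: furan, and an alkyne whose triple bond joins C7 and C1. In both members, C6-C1 and C2-C7 are gone. C7-C1 is a triple bond on the right-hand side. C6-C8 rises to a double bond, C9-C2 rises to a double bond, and C8-C9 drops to a single bond.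

The changed group is bonded directly to C7 on both sides of each reaction, and C7 is an atom whose bonds change. In the ethoxycarbonyl member the carbonyl carbon of the ester is the atom on C7, and the ethyl end lies further off, beyond the ester oxygen. In the 2-methoxyphenyl member a ring carbon is the atom on C7, and the methoxy group stands further off, on the neighbouring ring carbon.

The four reaction energies are electronic energies, computed for the gas phase; two reaction energies within 1.0 kcal/mol of each other are too close to call; otherwise the more negative one is named as the lower; the same structures, those optimised at B3LYP-D3(BJ)/def2-SVP, are used at both levels; right-hand side less left-hand side, taken between the separate, relaxed molecules of the two sides: that is either member's reaction energy.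

Taken at B3LYP-D3(BJ)/def2-SVP, the reaction energy is 19.7 kcal/mol in the ethoxycarbonyl member's case and 13.8 kcal/mol in the 2-methoxyphenyl member's: the 2-methoxyphenyl member is lower in reaction energy by 5.9 kcal/mol.

The ethoxycarbonyl member's reaction energy at B3LYP-D3(BJ)/def2-TZVP amounts to 15.9 kcal/mol, the 2-methoxyphenyl member's to 9.2 kcal/mol: a difference of 6.7 kcal/mol, and the 2-methoxyphenyl member lies lower.

On paper, the 2-methoxyphenyl member's reaction forwards and the ethoxycarbonyl member's backwards add up to an exchange, whose energy is the 2-methoxyphenyl member's reaction energy less the ethoxycarbonyl member's.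

The step from B3LYP-D3(BJ)/def2-SVP to B3LYP-D3(BJ)/def2-TZVP changes the reaction energy of the ethoxycarbonyl member by -3.8 kcal/mol and that of the 2-methoxyphenyl member by -4.6 kcal/mol; that takes the difference from -5.9 kcal/mol to -6.7 kcal/mol: a change of 0.8 kcal/mol.

The count for this class covers 202 pairs built from 157 reactions: 0.3 kcal/mol is the median size of a difference's change, 4.6 kcal/mol that of a reaction energy's shift; in eight pairs out of ten the change is 0.9 kcal/mol or less; a lower member is named at B3LYP-D3(BJ)/def2-SVP in 108 pairs; at B3LYP-D3(BJ)/def2-TZVP that member stays lower in 97, gives way in none, and the call is too close in 11; this pair was itself counted.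

In the case of one more pair from this class, estimate the difference at B3LYP-D3(BJ)/def2-TZVP by the one at B3LYP-D3(BJ)/def2-SVP; eight times out of ten the two lie within 0.9 kcal/mol; of the 108 ranked pairs the ranking survives in 97; single reaction energies are shifted at least twice as much, 4.6 kcal/mol against 0.3 kcal/mol in the median; whether either level is right in itself, these counts do not say.

Carried over unchanged, this pair's difference would be off by 0.8 kcal/mol, within the 0.9 kcal/mol allowed; the ranking is the same both times: the 2-methoxyphenyl member lies lower at B3LYP-D3(BJ)/def2-SVP and at B3LYP-D3(BJ)/def2-TZVP.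

How often such an estimate holds was counted on some computed cases of the class; for further cases it may hold less often.

B3LYP-D3(BJ)/def2-TZVP puts the reaction energies too low: on the same geometries ωB97M-V/def2-TZVP gives +24.3 kcal/mol for the ethoxycarbonyl member and +18.0 kcal/mol for the 2-methoxyphenyl member.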